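`C/[N:8]=[CH:3]\C.C[CH2:1][CH3:6]`

What does it take to make H1-C3 and H6-N8 and to break C1-H1 and C6-H6 in `C/[N:8]=[CH:3]\C.C[CH2:1][CH3:6]>>C[CH:1]=[CH2:6].C[NH:8][CH2:3]C`, and how high is the barrier of this step? The bonds that change in this step: a carbon-hydrogen bond forms, a hydrogen-nitrogen bond forms, two carbon-hydrogen bonds break, a carbon-carbon single bond becomes a double bond and a carbon-nitrogen double bond becomes a single bond; the members of its class, steps that start from two molecules, drawn from a public data set and recomputed here, share this pattern. Membership goes by the changing bonds and by which of them share an atom, not by what else the molecules bear; the largest member has 9 non-hydrogen atoms. The reactants are an imine and propane. In the imine, C3 bears a methyl group and one hydrogen and carries the double bond to N8, and N8 bears a methyl group. In propane, C1 is the central carbon, with a methyl group and two hydrogens, H1 among them, and C6 is an end carbon with three hydrogens, H6 among them. The two hydrogens that change partners come from the neighbouring carbons C1 and C6 of one molecule and end on the two atoms of the double bond of the other: the former H1 on C3 and the former H6 on N8. C1-C6 rises to a double bond and C3-N8 drops to a single bond. At the saddle point the reacting atoms C1, H1, C3, N8, H6 and C6 form a ring of six atoms. The new molecules are propene, where C1 now bears the methyl group and one hydrogen and C6 two hydrogens, and ethylmethylamine, where C3 now bears a methyl group and two hydrogens and N8 a methyl group and H6. The two barriers told here count from the separated molecules; in this class two molecules meet at the saddle point; all at B3LYP-D3(BJ)/def2-SVP, geometries and harmonic frequencies too, as ideal gases at 298.15 K and 1 atm each. The Gibbs free energy of activation is the electronic barrier plus the changes in zero-point energy and thermal enthalpy, plus the entropy term, which is minus the temperature times the change in entropy. A correction of +9.4 kcal/mol leads from this step's barrier of 43.9 kcal/mol in electronic energy to 53.3 kcal/mol in free energy. Taken alone the entropy term amounts to +13.1 kcal/mol; joining two freely moving molecules into one unit at the saddle point trades translation and rotation for vibration. Over 43 counted steps of the class: a median correction of +8.6 kcal/mol, +7.4 kcal/mol to +9.4 kcal/mol for four in five; this step's correction lies at the upper end of that range. Adding 8.6 kcal/mol to the electronic barrier of each of these steps gave the one in free energy to within 1.2 kcal/mol in at least four cases in five: the margin to keep. Tried on this step: 43.9 kcal/mol and 8.6 kcal/mol add up to 52.5 kcal/mol; the calculation gives 53.3 kcal/mol: 0.8 kcal/mol off, inside the margin. With the geometries unchanged, a better level, ωB97M-V/def2-TZVP, gives this step an electronic barrier of 52.7 kcal/mol.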